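`Fc1ccccc1[C:8]#[N+:6][S-:1].C[C:4]#[C:9]CO`

The bonds C8-C9 and S1-C4 have to be made and the triple bonds C8-N6 and C9-C4 have to be given up: how does `Fc1ccccc1[C:8]#[N+:6][S-:1].C[C:4]#[C:9]CO>>C[c:4]1[s:1][n:6][c:8](-c2ccccc2F)[c:9]1CO` do this, atom by atom?

The step drawn here, read from left to right, is a 1,3-dipolar cycloaddition of a nitrile sulfide to an alkyne.

The nitrile sulfide `Fc1ccccc1[C:8]#[N+:6][S-:1]` offers a chain of three atoms, C8, N6 and S1. C8 is triply bonded to N6, and N6 is singly bonded to S1. N6 bears the formal positive charge and S1 the formal negative charge. Outside the chain, C8 carries a phenyl ring, and that ring has a fluorine atom on the carbon next to the one bonded to C8. Neither N6 nor S1 carries a further substituent.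

The alkyne `C[C:4]#[C:9]CO` offers C4 and C9, joined by a triple bond. C4 carries a methyl group. C9 carries a hydroxymethyl group, a methylene unit bearing a hydroxyl group. Neither alkyne carbon bears a hydrogen atom.

The two molecules join at both ends of the chain: C8 bonds to C9, and S1 bonds to C4. No bond is broken outright, and every atom of both reactants is present in the product. C8-N6 and C9-C4 are drawn triple on the left and as ring bonds on the right. The formal charges on N6 and S1 are absent from the product as drawn.

What is new in the product `C[c:4]1[s:1][n:6][c:8](-c2ccccc2F)[c:9]1CO` is a five-membered ring of S1, N6, C8, C9 and C4. In that ring, C4 bears the methyl group, C9 the hydroxymethyl group and C8 the fluorophenyl group.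

B3LYP-D3(BJ)/def2-SVP, gas phase, for energies, geometries and harmonic frequencies alike; in this class two molecules meet at the saddle point, and both barriers count from the separated molecules.

Added here is the change in zero-point energy, the energy that a molecule's vibrations keep even at absolute zero.

8.2 kcal/mol in electronic energy, 9.1 kcal/mol with zero-point energy: a correction of +0.9 kcal/mol.

Over 337 counted reactions of the class: a median of +0.5 kcal/mol, +0.3 kcal/mol to +0.8 kcal/mol for four in five.

Adding 0.5 kcal/mol to the electronic barrier of each of these reactions gave the one with zero-point energy to within 0.3 kcal/mol in at least four cases in five: the margin to keep.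

8.2 kcal/mol plus 0.5 kcal/mol makes 8.7 kcal/mol; computed: 9.1 kcal/mol; the gap, 0.4 kcal/mol, lies outside the margin.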